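`C[C@H:2]1[S:8][CH:7]=[C:3]1Cl`

Which groups sit on the reacting atoms? Read them off the drawing: a methyl group and a hydrogen on C2, a chlorine on C3, a hydrogen on C7, and S8 bonded to C2 and C7: `C[C@H:2]1[S:8][CH:7]=[C:3]1Cl>>C/[CH:2]=[C:3](\Cl)[CH:7]=[S:8]`. The step drawn here, read from left to right, is a four-electron ring opening of a 2H-thiete. What, then, are the two molecules? The reactant is a ring of four atoms, C2, S8, C7 and C3, with a stereocentre at C2. The product is an open chain with sulfur at its end. And the bonds? S8-C2 breaks, the one bond lost. S8-C7 rises to a double bond, C3-C2 rises to a double bond, and C7-C3 drops to a single bond. Across C3-C2 you find the methyl group and the chlorine drawn on the same side. Every structure stays as optimised in the gas phase; a solvent model changes the energy alone; as its zero a barrier has the reactant at its lowest located minimum; every barrier here is an electronic energy at B3LYP-D3(BJ)/def2-SVP. For this step the calculation gives a barrier of 22.1 kcal/mol in the gas phase and of 21.5 kcal/mol in a conductor-like polarizable continuum model of toluene, and the shift is -0.6 kcal/mol. Among the steps counted for the class, 106 in all, this change of medium moves the barrier by -0.6 kcal/mol in the median; -1.1 kcal/mol to -0.1 kcal/mol covers eight of ten steps; this step belongs to those counted and lies within that span. With a further step of the class in view, the barrier in the conductor-like model of toluene is estimated as the one in the gas phase less 0.6 kcal/mol, the margin being 0.5 kcal/mol, the farthest that the span runs from its median; that margin is on the change of medium alone; more than half of the median shift is margin here (0.5 kcal/mol of 0.6 kcal/mol): the direction carries to a further step, the size much less so. For the step at hand, 22.1 kcal/mol less 0.6 kcal/mol gives 21.5 kcal/mol, the very value computed in the conductor-like model of toluene, to the tenth; had nothing been taken off, 0.6 kcal/mol would lie between the two.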